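What a forecaster has in front of it here is the drawn reaction, the bonds that change, the level and the medium, and what it lacks is every computed number. The reaction as drawn is `FC(F)(F)[C:4]([CH:7]=[CH2:9])=[CH2:5].N#Cc1cccc([CH:1]=[O:6])c1>>N#Cc1cccc([C@@H:1]2[CH2:9][CH:7]=[C:4](C(F)(F)F)[CH2:5][O:6]2)c1`. As drawn, from left to right, this step is a hetero-Diels-Alder reaction of a diene with a heterodienophile. Partner A is `[CH2:9]=[CH:7][C:4](=[CH2:5])C(F)(F)F`, which bears C4, C5, C7 and C9, and partner B is `N#Cc1cccc([CH:1]=[O:6])c1`, which bears C1 and O6. In partner A, C4 bears the trifluoromethyl group and is bonded to C5 and to C7, and C7 is bonded to C9, so C5 and C9 are the two methylene ends of the diene. In partner B, C1 is the aldehyde carbon and O6 is its oxygen, and the benzene ring that carries C1 also carries the cyano group. Two bonds form, C9-C1 and C5-O6, and the drawn product holds a six-membered ring made of O6, C1, C9, C7, C4 and C5. In the same step C1-O6 drops to a single bond, C9-C7 and C4-C5 drop to single bonds, and C7-C4 rises to a double bond.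

The forecaster reasoned that the trifluoromethyl group would lower the orbitals of partner A. It reasoned that the cyano-substituted aryl group would lower those of partner B. The forecaster concluded that neither partner would be strongly activated toward the other. It judged that the carbonyl group would be a poor partner for a diene, and it inferred its barrier from these judgements. For the geometry, the forecaster reasoned that C1 would be the electrophilic site and C9 the more nucleophilic end, so that C9-C1 should be the shorter partial bond. It reasoned that the oxygen would be a poorer partner and that the trifluoromethyl group on C4 would draw density from C5, which should leave C5-O6 the longer of the two. The forecaster judged that both partial bonds would still be long against their final lengths. It concluded that the transition state would be central.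

The first question for the calculation is the height of the climb. The setting, unless another is named: electronic energy, ωB97M-V/def2-TZVP//B3LYP-D3(BJ)/def2-SVP, the gas phase, with a barrier measured from the separated molecules. Across several levels, the barrier in electronic energy above the separated molecules in the gas phase, always with the saddle point and the minima on both sides as optimised at B3LYP-D3(BJ)/def2-SVP, comes to 19.7 kcal/mol at B3LYP-D3(BJ)/def2-SVP, 22.5 kcal/mol at B3LYP-D3(BJ)/def2-TZVP, 24.6 kcal/mol at M06-2X/def2-TZVP, 19.3 kcal/mol at PBE0-D3(BJ)/def2-TZVP and 24.8 kcal/mol at ωB97M-V/def2-TZVP. The blind forecast of 27.0 kcal/mol for the barrier in electronic energy above the separated molecules at ωB97M-V/def2-TZVP//B3LYP-D3(BJ)/def2-SVP in the gas phase lies 2.2 kcal/mol over the calculated value. Over the whole step, the calculation arrives at a -27.6 kcal/mol reaction energy at ωB97M-V/def2-TZVP//B3LYP-D3(BJ)/def2-SVP in the gas phase, in electronic energy, between the separate, relaxed molecules of the two sides. The medium enters through continuum models of two solvents. The barrier, counted from the separated molecules, moves by 0.2 kcal/mol on the way from the gas phase into the SMD (solvation model based on density) continuum model of acetonitrile, at B3LYP-D3(BJ)/def2-SVP, in electronic energy: the two values count as about the same. The barrier, counted from the separated molecules, moves by 0.3 kcal/mol on the way from the gas phase into the SMD (solvation model based on density) continuum model of toluene, at B3LYP-D3(BJ)/def2-SVP, in electronic energy: the two values count as about the same.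

The frontier orbitals of the isolated partners come next. Partner A has the HOMO of partner A at -7.2 eV at B3LYP-D3(BJ)/def2-SVP and the LUMO of partner A at -1.6 eV at B3LYP-D3(BJ)/def2-SVP. Partner B has the HOMO of partner B at -7.6 eV at B3LYP-D3(BJ)/def2-SVP and the LUMO of partner B at -2.6 eV at B3LYP-D3(BJ)/def2-SVP. Across the pair, the gap from the HOMO of partner B to the LUMO of partner A at B3LYP-D3(BJ)/def2-SVP, 6.1 eV, is larger than the gap from the HOMO of partner A to the LUMO of partner B at B3LYP-D3(BJ)/def2-SVP, 4.6 eV. The energy of the saddle point can also be looked at from the side of the two partners. The electronic distortion energy of partner B at B3LYP-D3(BJ)/def2-SVP in the gas phase, 11.3 kcal/mol, is smaller than that of partner A, 26.4 kcal/mol. Set against that stands an electronic interaction energy of -17.9 kcal/mol between the two distorted partners at the transition state at B3LYP-D3(BJ)/def2-SVP in the gas phase.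

The saddle point itself is the exo structure, its reacting atoms forming a ring of six atoms, and it has a single imaginary frequency of 540i cm-1. The optimised structure shows C9-C1 measuring 2.16 Å at the transition state. The forecast of 2.10 Å for C9-C1 is 0.06 Å shorter than the calculated value and counts as a hit. At the other forming bond, the same structure shows C5-O6 measuring 1.91 Å. For the carbon-oxygen bond, the forecast of 2.40 Å for C5-O6 is 0.49 Å longer than the calculated value. The guess that C9-C1 would be the shorter partial bond and C5-O6 the longer does not hold. The finished ring has C9-C1 measuring 1.54 Å at the product end of the path and C5-O6 measuring 1.41 Å.

How far the bonds have come is a matter of bond orders. Charges are IAO charges and bond orders are Wiberg bond orders in the IAO basis, at B3LYP-D3(BJ)/def2-SVP. The forming bonds show a bond order of 0.41 for C9-C1 at the transition state and a bond order of 0.43 for C5-O6. Within partner A, the saddle point carries a bond order of 1.39 for C7-C4 and a bond order of 1.46 for C9-C7. Beside these stand a bond order of 1.38 for C4-C5 and, in partner B, a bond order of 1.41 for C1-O6. In terms of progress, C9-C1 stands at 42% of its change in bond order, and C5-O6 stands at 44% of its change in bond order. At the transition state, C5-O6 and C9-C1 are about equally far along, with a synchronicity of 0.97 at the transition state. The path runs in one stage. The two forming bonds have made 43% of their change in bond order on average at the transition state. Concerning the look of the transition state, the blind forecast that the transition state would be central holds: the transition state is central.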